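A: What stays the same on both sides of this step?

B: Every connection stays, in `c1ccc(Cc2noc([C@@H]3C[CH2:2][N:7]([C:5](=[O:1])[NH:3][CH2:4]c4ccsc4)[CH2:6]3)n2)cc1`, where the moving part is C5-N7. C5-O1 keeps the value 1.22 Å from start to end. The urea carbon C5 holds O1, N3 and N7. N3 carries C4, with the thiophene ring beyond it. N7 sits in a pyrrolidine ring through C2 and C6, and the ring carbon bonded to C6 carries the oxadiazole with its benzyl group. All of these groups ride along.

A: And the motion itself, what is it?

B: What happens here is a turn about the bond from carbon to nitrogen of a urea.

A: Who supplied the numbers?

B: OrbMol v2 (a neural network potential) provided the structures and energies.

A: The forecast came first. It saw a note on the starting form, the drawing and the kind of step, and no number.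

B: The forecaster took C5-N7 as the moving bond and reasoned that the ring held N7 nearly flat, making it a good donor into the carbonyl. It judged that N3 shared that carbonyl and also donated, which weakened each nitrogen's partial double bond, and with nothing around the molecule to stabilise the polar ground state it settled on a modest barrier. At the saddle it pictured the ring plane standing roughly perpendicular to the carbonyl plane, with N7 pyramidalising after its loss of overlap with the carbonyl. It reasoned that N3 compensated by donating harder, shortening its bond to C5, while the axis stretched. It thought the end forms differed only in which ring methylene, C6 or C2, faced the oxygen, and with the oxadiazole pointing away from the urea it took them as nearly equivalent. Finally it thought that the end form brought the oxadiazole nearer the hydrogen on N3, and that a weak long-range attraction to a ring nitrogen tipped the balance slightly toward that form.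

A: Now the calculation. What is the yardstick?

B: Barriers start from the starting minimum, in gas-phase electronic energy. The path crosses a saddle point 5.2 kcal/mol above the start. One starting conformer lies behind the barrier. On the barrier the forecaster named 12.0 kcal/mol, which is 6.8 kcal/mol too high.

A: And the far end of the path?

B: The second minimum sits 3.2 kcal/mol below the first. The forecast of -0.3 kcal/mol for the end minus the start proved 2.9 kcal/mol too high. The far side then carries a barrier of 8.4 kcal/mol for the way back.

A: Follow the moving bond and its neighbour.

B: At the saddle point C5-N7 reads 1.44 Å; it is 1.40 Å in the form it leaves and 1.36 Å in the form it reaches. For the axis at the saddle point the forecast came to 1.45 Å, 0.01 Å too long. C5-N3 is 1.37 Å in the form it leaves, 1.35 Å at the transition state and 1.38 Å in the form it reaches. At the transition state the twist about C5-N3 (zero when flat) comes to about 5°; it is about 30° in the form it leaves and about 10° in the form it reaches.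

A: What do the ring carbons on N7 do?

B: C6 and C2 trade places: C6 is on the side of O1 in the form it leaves, C2 in the form it reaches. The torsion angle O1-C5-N7-C2 runs from about 130° through 55° at the saddle point to about 0°. At the saddle point the dihedral angle O1-C5-N7-C6 comes to -60°; it is about 5° in the form it leaves and about -165° in the form it reaches. At the transition state both groups on N7 lean toward O1, one on each face of the carbonyl plane. In the form it leaves the sum of the three bond angles at N7 is 337°, at the saddle point about 325°, in the form it reaches 358°.

A: What was the calculation taught from?

B: OrbMol v2 mimics ωB97M-V in def2-TZVPD.

A: Is anything left open at N7?

B: Only one of the two ways over the top was calculated.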